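Bonds to make and break in `C/[C:1]([CH3:2])=[C:4](\F)[CH:6]=[O:5]>>C[C:1](=[CH2:2])/[C:4](F)=[CH:6]\[OH:5]`: H2-O5 forms and H2-C2 breaks. The step drawn here, read from left to right, is a [1,5] sigmatropic shift of hydrogen from a methyl group, cis to the carbonyl group, to the oxygen of an enone or enal, giving a dienol. The reactant is an enal: C1 carries two methyl groups, one of them C2, and is double-bonded to C4; C4 carries a fluorine and the aldehyde carbon C6, which carries one hydrogen and is double-bonded to O5. H2 starts out on C2 and passes to O5. C2-C1 rises to a double bond, leaving a methylene end at C2. C1-C4 drops to a single bond, C4-C6 rises to a double bond, and C6-O5 drops to a single bond. The product carries its hydroxyl group on C6, with O5 cis to C1 across C4-C6. No structure was relaxed in a solvent model: each such model acts on the gas-phase geometries as they are; every barrier is taken from the reactant at its lowest located minimum; barriers are told in electronic energy, at B3LYP-D3(BJ)/def2-SVP. For this step the calculation gives a barrier of 31.0 kcal/mol in the gas phase and of 31.6 kcal/mol in a conductor-like polarizable continuum model of acetonitrile: the change of medium shifts the barrier by +0.6 kcal/mol. Among the steps counted for the class, 169 in all, the median of the shifts is +1.1 kcal/mol, and +0.7 kcal/mol to +1.5 kcal/mol is the span of eight in ten; this step, itself counted, lies below that span. Where a further step of this class comes in, the barrier in the gas phase plus 1.1 kcal/mol serves as the estimate of the one in the conductor-like model of acetonitrile, plus or minus 0.4 kcal/mol, the farthest that the span runs from its median; such a margin leaves the continuum model's own error aside. Carried out on this step, the rule gives 31.0 kcal/mol plus 1.1 kcal/mol, that is 32.1 kcal/mol; the calculation in the conductor-like model of acetonitrile gives 31.6 kcal/mol; the gap, 0.5 kcal/mol, lies outside the margin; the barrier in the gas phase, left as it is, lies 0.6 kcal/mol from the value computed in the conductor-like model of acetonitrile.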